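We stand at the reactant end of the path, with every bond as the drawing has it, and we write the step on the board: `O=C(O)C[C:5](=[O:3])[OH:2].[OH2:9]>>O=C(O)C[C:5]([OH:3])=[O:2].[OH2:9]`. On the left is an acid with two carboxylic acid groups joined through one methylene carbon, and beside it one water molecule. Only one of the two acid groups carries labels, the one at C5. C5 is doubly bonded to O3 and singly bonded to O2, and O2 carries H2. The water oxygen is O9, and H9 is one of its two hydrogens. On the right the same acid group stands at C5 with the roles of its oxygens exchanged: O3 carries the former H9, and O2 is the doubly bonded oxygen. The water is again a water, with O9 holding the former H2.

The step drawn here, read from left to right, is a tautomerisation by a 1,3-proton shift over one relay molecule. The molecules on the two sides of this step are the same, though a proton has changed places: the step is degenerate.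

Reading the drawing, two bonds form, H2-O9 and O3-H9, and two break, H2-O2 and O9-H9. O2-C5 rises to a double bond. C5-O3 drops to a single bond. So O9 takes one hydrogen from O2 and hands another to O3.

We fix our terms here. The level is B3LYP-D3(BJ)/ma-def2-SVP (with p functions on hydrogen) in a conductor-like polarizable continuum model of water and the energies are given in electronic energy, unless something else is named; a barrier is counted from the complex of the two partners; the geometries were optimised in that medium too. Charges are IAO charges and bond orders are Wiberg bond orders in the IAO basis. The path has a single stage.

Three things stay open for us: the place of the transition state, how the four bonds compare there, and its height. Let us keep our eyes on H2 and H9 and on the four bonds they make with O2, O9 and O3. 25% into the stretch of the path in which the bonds change, the electronic energy at B3LYP-D3(BJ)/ma-def2-SVP (with p functions on hydrogen) in a conductor-like polarizable continuum model of water stands at 4.2 kcal/mol above the complex of the two partners; H2-O9 is 1.50 Å long (bond order 0.21), O3-H9 is 1.66 Å long (0.13), H2-O2 is 1.02 Å long (0.65), O9-H9 is 0.99 Å long (0.74).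

Where does the transition state lie? The transition state comes at 50% of the stretch of the path in which the bonds change. How far have the bond changes come at that point? Judged by how far the bond changes have come at the transition state, 50% on average (under 40% early, over 60% late), the transition state is central; the per cent of the stretch says where it lies on the way, which is another measure.

Which of the two new bonds has come further at the transition state, H2-O9 or O3-H9? H2-O9 is further along than O3-H9 at the transition state. And of the two bonds at O9, H2-O9 and O9-H9, which is further along there? At the transition state, O9-H9 is less advanced than H2-O9. Of the two bonds that break, H2-O2 and O9-H9, which has come further? At the transition state, O9-H9 is less advanced than H2-O2.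

How high does the transition state stand? The calculation gives a barrier of 11.7 kcal/mol in electronic energy above the complex of the two partners at B3LYP-D3(BJ)/ma-def2-SVP (with p functions on hydrogen) in a conductor-like polarizable continuum model of water. Beside it we write a barrier of 12.9 kcal/mol in electronic energy above the complex of the two partners at ωB97M-V/def2-TZVP//B3LYP-D3(BJ)/ma-def2-SVP (with p functions on hydrogen) in a conductor-like polarizable continuum model of water.

Now the other side of the transition state, with the same four bonds in view: H2-O9, O3-H9, H2-O2 and O9-H9. 75% into the stretch of the path in which the bonds change, the electronic energy at B3LYP-D3(BJ)/ma-def2-SVP (with p functions on hydrogen) in a conductor-like polarizable continuum model of water stands at 4.2 kcal/mol above the complex of the two partners; H2-O9 is 0.99 Å long (bond order 0.74), O3-H9 is 1.02 Å long (0.65), H2-O2 is 1.66 Å long (0.13), O9-H9 is 1.50 Å long (0.21).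

The point at 75% of that stretch is not the path's end: its energy stands 4.2 kcal/mol above the minimum at the product end of the path. Next comes a reaction energy of 0.0 kcal/mol in electronic energy between the minima at the two ends of the path at B3LYP-D3(BJ)/ma-def2-SVP (with p functions on hydrogen) in a conductor-like polarizable continuum model of water.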